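`N#C[C:3]([CH:8]=[CH2:5])=[CH2:4].C[C:7](C1CC1)=[S:1]`

Six atoms form the ring in which the bonds change at the transition state: C3, C4, C5 and C8 of the diene `N#C[C:3]([CH:8]=[CH2:5])=[CH2:4]`, and C7 and S1 of the dienophile `C[C:7](C1CC1)=[S:1]`. The diene has its double bonds between C3 and C4 and between C5 and C8, with the cyano group on C3; the dienophile has a double bond between C7 and S1, and C7 bears a methyl and a cyclopropyl group. C4 and C5 are the two ends of the diene, and each of them can meet either C7 or S1, so there are two ways to close the ring. In one, C5-C7 forms and C4-S1 forms in the same step: `N#C[C:3]([CH:8]=[CH2:5])=[CH2:4].C[C:7](C1CC1)=[S:1]>>C[C@:7]1(C2CC2)[CH2:5][CH:8]=[C:3](C#N)[CH2:4][S:1]1`. In the other, C4-C7 forms and C5-S1 forms in the same step: `N#C[C:3]([CH:8]=[CH2:5])=[CH2:4].C[C:7](C1CC1)=[S:1]>>C[C@@:7]1(C2CC2)[CH2:4][C:3](C#N)=[CH:8][CH2:5][S:1]1`. With C4-S1 closing, the sulfur ends up on the methylene next to the carbon with the cyano group; with C5-S1 closing, it ends up on the methylene next to C8. In both products C3-C8 rises to a double bond, while C5-C8 and C3-C4 drop to single bonds and C7-S1 drops to a single bond.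

Each way of closing the ring goes by two names. Closing C5-C7 and C4-S1 gives the endo sulfur near inner substituent path and the exo sulfur near inner substituent path; closing C4-C7 and C5-S1 gives the endo sulfur opposite inner substituent path and the exo sulfur opposite inner substituent path. Within each pair the bonds are the same, and the names differ in the shape of the transition state. How long are the forming bonds at each transition state, and how far have they come? What barrier does each path have? Do the paths separate on energy at all?

The bond orders are of Wiberg's kind, in the IAO basis, at B3LYP-D3(BJ)/def2-SVP. For the C5-C7 closure, the optimised structure has lengths of 2.33 Å for C5-C7 and 2.44 Å for C4-S1 at the transition state of the endo sulfur near inner substituent path. In this structure C5-C7 has covered 32% of the way to its product bond order, and C4-S1 has covered 39% of the way to its product bond order. Turning to the C4-C7 closure, the saddle point has lengths of 2.26 Å for C4-C7 and 2.53 Å for C5-S1 at the transition state of the exo sulfur opposite inner substituent path. There C4-C7 has covered 35% of the way to its product bond order, and C5-S1 has covered 33% of the way to its product bond order. Back on the C5-C7 closure, the saddle point of the other shape has lengths of 2.39 Å for C5-C7 and 2.38 Å for C4-S1 at the transition state of the exo sulfur near inner substituent path. Here C5-C7 has covered 29% of the way to its product bond order, and C4-S1 has covered 42% of the way to its product bond order. The remaining path has lengths of 2.25 Å for C4-C7 and 2.55 Å for C5-S1 at the transition state of the endo sulfur opposite inner substituent path. In that structure C4-C7 has covered 36% of the way to its product bond order, and C5-S1 has covered 32% of the way to its product bond order.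

Now to the energies, where energies are given in electronic energy at ωB97M-V/def2-TZVP//B3LYP-D3(BJ)/def2-SVP in the gas phase and a barrier is counted from the separated molecules, unless something else is named. Across the four paths, in rising order of the barrier in electronic energy above the separated molecules at ωB97M-V/def2-TZVP//B3LYP-D3(BJ)/def2-SVP in the gas phase: the endo sulfur near inner substituent path, 14.5 kcal/mol, and the endo sulfur opposite inner substituent path, 14.6 kcal/mol, and the exo sulfur near inner substituent path, 14.8 kcal/mol, and the exo sulfur opposite inner substituent path, 14.8 kcal/mol, about the same. Placing the two endo paths side by side, the barrier in electronic energy above the separated molecules at ωB97M-V/def2-TZVP//B3LYP-D3(BJ)/def2-SVP in the gas phase of the endo sulfur opposite inner substituent path and that of the endo sulfur near inner substituent path lie 0.1 kcal/mol apart, which counts as about the same. The endo sulfur near inner substituent path and the endo sulfur opposite inner substituent path lie too close to name a winner. For the pair that shares the C5-C7 bond, the barrier in electronic energy above the separated molecules at ωB97M-V/def2-TZVP//B3LYP-D3(BJ)/def2-SVP in the gas phase of the endo sulfur near inner substituent path and that of the exo sulfur near inner substituent path lie 0.3 kcal/mol apart, which counts as about the same. For a pair that differs in both closure and shape, the barrier in electronic energy above the separated molecules at ωB97M-V/def2-TZVP//B3LYP-D3(BJ)/def2-SVP in the gas phase of the exo sulfur opposite inner substituent path and that of the endo sulfur near inner substituent path lie 0.3 kcal/mol apart, which counts as about the same. The spread over all the paths comes to a range of 0.3 kcal/mol between the lowest and the highest value of the barrier in electronic energy above the separated molecules at ωB97M-V/def2-TZVP//B3LYP-D3(BJ)/def2-SVP in the gas phase in the series. Turning to the two sides of the reaction, in rising order of the reaction energy in electronic energy between the separate, relaxed molecules of the two sides at ωB97M-V/def2-TZVP//B3LYP-D3(BJ)/def2-SVP in the gas phase: the endo sulfur opposite inner substituent path, -37.3 kcal/mol, and the exo sulfur opposite inner substituent path, -37.3 kcal/mol, and the endo sulfur near inner substituent path, -37.2 kcal/mol, and the exo sulfur near inner substituent path, -37.2 kcal/mol, about the same.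

Where on the path do the saddle points stand? The transition state is early in all four paths. As for the balance of the two new bonds in one case, at the transition state of the exo sulfur opposite inner substituent path, C4-C7 and C5-S1 are about equally far along. The same transition states also carry a second set of barriers: a barrier on the endo sulfur near inner substituent path of 7.9 kcal/mol in electronic energy above the separated molecules at B3LYP-D3(BJ)/def2-SVP in the gas phase and a barrier on the exo sulfur opposite inner substituent path of 8.0 kcal/mol in electronic energy above the separated molecules at B3LYP-D3(BJ)/def2-SVP in the gas phase. Beside these stand a barrier on the exo sulfur near inner substituent path of 8.1 kcal/mol in electronic energy above the separated molecules at B3LYP-D3(BJ)/def2-SVP in the gas phase and a barrier on the endo sulfur opposite inner substituent path of 7.5 kcal/mol in electronic energy above the separated molecules at B3LYP-D3(BJ)/def2-SVP in the gas phase.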